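Start with what hangs on the reacting atoms, since that is what I look at first on any drawing. On the left stands `C/[CH:2]=[N+:6](/C)[O-:3]`. C2 carries a methyl group and a hydrogen and is double-bonded to N6. N6 carries its own methyl group and the formal positive charge, and O3 on N6 carries the formal negative charge. The partner is `C[C:9](C)=[CH2:4]`, an alkene with two different ends: C9 carries two methyl groups, and C4 is a plain methylene end.

The right side is `C[C@@H:2]1[N:6](C)[O:3][C:9](C)(C)[CH2:4]1`, with a ring of five atoms: C2, N6, O3, C9 and C4. C2-C4 and O3-C9 are the two new bonds. C2-N6 drops to a single bond, and C4-C9 drops to a single bond. O3 ends up on the carbon with the two methyl groups, and C2 ends up on the methylene end.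

The step drawn here, read from left to right, is a 1,3-dipolar cycloaddition of a nitrone to an alkene.

How high is the barrier to this step, and how much does the figure depend on the level used? The saddle point and the minima on both sides were optimised at B3LYP-D3(BJ)/def2-SVP, and every other level here is a single point on those structures. The setting, unless another is named: electronic energy, B3LYP-D3(BJ)/def2-SVP, the gas phase, with a barrier measured from the separated molecules.

Begin with the shifts. For the first of the other levels, set against B3LYP-D3(BJ)/def2-SVP, M06-2X/6-311+G(d,p)//B3LYP-D3(BJ)/def2-SVP raises the barrier, counted from the separated molecules, by 4.6 kcal/mol; both barriers are in electronic energy in the gas phase. Keeping that functional and swapping the basis set, set against B3LYP-D3(BJ)/def2-SVP, M06-2X/def2-TZVP//B3LYP-D3(BJ)/def2-SVP raises the barrier, counted from the separated molecules, by 6.8 kcal/mol; both barriers are in electronic energy in the gas phase. A new functional on the original basis set is the third case: set against B3LYP-D3(BJ)/def2-SVP, ωB97X-D/def2-SVP//B3LYP-D3(BJ)/def2-SVP raises the barrier, counted from the separated molecules, by 2.6 kcal/mol; both barriers are in electronic energy in the gas phase.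

What are the barriers themselves, level by level? One set of structures, the saddle point and the minima on both sides as optimised at B3LYP-D3(BJ)/def2-SVP, gives a barrier in electronic energy above the separated molecules in the gas phase of 10.0 kcal/mol at B3LYP-D3(BJ)/def2-SVP, 14.6 kcal/mol at M06-2X/6-311+G(d,p), 16.8 kcal/mol at M06-2X/def2-TZVP and 12.6 kcal/mol at ωB97X-D/def2-SVP.

The other end of the step is the product. How much energy lies between the separated partners and the ring? The starting level comes to a -31.0 kcal/mol reaction energy at B3LYP-D3(BJ)/def2-SVP in the gas phase, in electronic energy, between the separate, relaxed molecules of the two sides. The first single point brings a -35.4 kcal/mol reaction energy at M06-2X/6-311+G(d,p)//B3LYP-D3(BJ)/def2-SVP in the gas phase, in electronic energy, between the separate, relaxed molecules of the two sides. Next stands a -33.0 kcal/mol reaction energy at M06-2X/def2-TZVP//B3LYP-D3(BJ)/def2-SVP in the gas phase, in electronic energy, between the separate, relaxed molecules of the two sides. The set closes with a -37.4 kcal/mol reaction energy at ωB97X-D/def2-SVP//B3LYP-D3(BJ)/def2-SVP in the gas phase, in electronic energy, between the separate, relaxed molecules of the two sides.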